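Let's begin at the reactant end of the path, with the two molecules as drawn and every bond as you see it here: `C[C:5](C)=[S+:2][O-:9].COC(OC)[C:3]#[C:1]C>>COC(OC)[C:3]1=[C:1](C)[O:9][S:2][C:5]1(C)C`. Take the left-hand molecule, `C[C:5](C)=[S+:2][O-:9]`. C5 carries two methyl groups and is joined by a double bond to S2. S2 stands between C5 and O9, and the formal charges sit on this pair: plus on S2, minus on O9. Now the right-hand molecule, `C[C:1]#[C:3]C(OC)OC`. Its triple bond joins C3 and C1. C1 carries a methyl group, and C3 carries a carbon with two methoxy groups on it.

What do you find on the other side of the arrow? Read the product, `COC(OC)[C:3]1=[C:1](C)[O:9][S:2][C:5]1(C)C`, atom by atom. C5 is now bonded to C3, and O9 is now bonded to C1, so two bonds form: C5-C3 and O9-C1. Count round the new ring and you get five atoms: C3, C1, O9, S2 and C5. C5-S2 drops to a single bond. C3-C1, triple on the left, is double on the right. The formal charges are gone, and each methyl and methoxy group stays where it was.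

The step drawn here, read from left to right, is a 1,3-dipolar cycloaddition of a sulfine (a thiocarbonyl oxide) to an alkyne. Let me fix two conventions for you at this point. Throughout, energies are given in electronic energy at B3LYP-D3(BJ)/def2-SVP in the gas phase, unless something else is named, and a barrier is counted from the complex of the two partners. Likewise, by bond order is meant the Wiberg bond order in the IAO basis. The path runs in one stage.

Now walk along that path with me, and keep your eye on two pairs of atoms: C5 and C3, then O9 and C1. At 1% of the stretch of the path in which the bonds change the electronic energy at B3LYP-D3(BJ)/def2-SVP in the gas phase is 14.5 kcal/mol above the complex of the two partners, with C5-C3 at 2.69 Å (bond order 0.05), O9-C1 at 2.55 Å (0.06).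

Where does the transition state lie? The transition state comes at 38% of the stretch of the path in which the bonds change, and judged by how far the bond changes have come, the transition state is early.

How high is it? The climb comes out as a barrier in electronic energy above the complex of the two partners at B3LYP-D3(BJ)/def2-SVP in the gas phase that comes to 23.3 kcal/mol. Alongside it stands a barrier in electronic energy above the complex of the two partners at ωB97M-V/def2-TZVP//B3LYP-D3(BJ)/def2-SVP in the gas phase that comes to 29.5 kcal/mol.

Now go past the transition state, towards the product side, and return to the same two pairs, C5 and C3, then O9 and C1. At 75% of the stretch of the path in which the bonds change the electronic energy at B3LYP-D3(BJ)/def2-SVP in the gas phase is 2.2 kcal/mol below the complex of the two partners, with C5-C3 at 1.83 Å (bond order 0.82), O9-C1 at 1.73 Å (0.78). At 75% of that stretch the path is not yet at its end: the energy there lies 47.3 kcal/mol above the minimum at the product end of the path. The step as a whole has a reaction energy in electronic energy between the minima at the two ends of the path at B3LYP-D3(BJ)/def2-SVP in the gas phase that comes to -49.5 kcal/mol. The def2-SVP basis is too small for the bonds of oxidised sulfur. With the geometries unchanged, a better level, ωB97M-V/def2-TZVP, gives this step a reaction energy of -41.8 kcal/mol.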